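The hydroxymethyl member: `COC(=O)[C@]1(CO)C[C@H:6]2[N:9]=[N:2][C@:1]1(C)[N:7]=[N:5]2>>COC(=O)[C@]1(CO)C[CH:6]=[N:9][N:2]=[C:1]1C.[N:5]#[N:7]`

The ethyl member: `CC[C@]1(C(=O)OC)C[C@@H:6]2[N:9]=[N:2][C@@:1]1(C)[N:7]=[N:5]2>>CC[C@]1(C(=O)OC)C[CH:6]=[N:9][N:2]=[C:1]1C.[N:5]#[N:7]`

Taken from left to right as drawn, each of the two reactions is a retro-Diels-Alder loss of dinitrogen from the bridged adduct of an azine and an alkene or allene.

The single change between the two structures is one group on one ring carbon: the hydroxymethyl member has a hydroxymethyl group there, the ethyl member an ethyl group. On the left-hand side of each reaction stands one bridged molecule, with C1 and C6 as its bridgeheads. C1 reaches C6 by way of N2 and N9, by way of N7 and N5, and by way of two ring carbons. On the right-hand side stand two molecules: a six-membered ring and dinitrogen. The ring holds C1, N2, N9, C6 and the two ring carbons; the dinitrogen is N5 and N7.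

These bond changes are the same in both members. C1-N7 and N5-C6 break, and these two bonds are gone from the right-hand side. N7-N5, drawn double on the left, is the triple bond of dinitrogen. C1-N2 rises to a double bond, and so does C6-N9. N9-N2 drops to a single bond.

The changed group sits on the ring carbon bonded to C1, the carbon that also bears the ester group, on both sides of the reaction. That places the group next to C1, an atom whose bonds change. From C6 the group stands further off, with a ring methylene between its carbon and C6. On the right-hand side the group's ring carbon stands next to the new C1-N2 double bond.

A reaction energy is, for both members, the difference between the separate, relaxed molecules of the two sides, left-hand side subtracted from right-hand side; reactants and products keep the structures optimised at B3LYP-D3(BJ)/def2-SVP, at whichever level their energy is computed; two reaction energies within 1.0 kcal/mol of each other are too close to call; otherwise the more negative one is named as the lower; the four reaction energies are electronic energies, computed for the gas phase.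

At B3LYP-D3(BJ)/def2-SVP the hydroxymethyl member shows a reaction energy of -34.0 kcal/mol, the ethyl member one of -33.4 kcal/mol: a difference of 0.6 kcal/mol, too close to call.

Taken at ωB97M-V/def2-TZVP, the reaction energy is -37.9 kcal/mol in the hydroxymethyl member's case and -36.8 kcal/mol in the ethyl member's: the hydroxymethyl member is lower in reaction energy by 1.1 kcal/mol.

The ethyl member's reaction energy less the hydroxymethyl member's equals the energy of an exchange on paper, in which the ethyl member's reaction runs forwards and the hydroxymethyl member's backwards.

As the level changes, the hydroxymethyl member's reaction energy shifts by -3.9 kcal/mol, the ethyl member's by -3.4 kcal/mol: the difference goes from +0.6 kcal/mol to +1.1 kcal/mol, a change of 0.5 kcal/mol.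

The count for this class covers 416 pairs built from 385 reactions: 0.2 kcal/mol is the median size of a difference's change, 3.1 kcal/mol that of a reaction energy's shift; in eight pairs out of ten the change is 0.5 kcal/mol or less; a lower member is named at B3LYP-D3(BJ)/def2-SVP in 191 pairs; at ωB97M-V/def2-TZVP that member stays lower in 168, gives way in none, and the call is too close in 23; the pairs counted for the class include this pair.

Given a further pair from this class, take the difference as it stands at B3LYP-D3(BJ)/def2-SVP and use that value at ωB97M-V/def2-TZVP: eight pairs out of ten stay within 0.5 kcal/mol; of the 191 ranked pairs the ranking survives in 168; for a single reaction energy the median shift is 3.1 kcal/mol: at least twice a difference's 0.2 kcal/mol; whether either level is right in itself, these counts do not say.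

In this pair the difference changes by 0.5 kcal/mol, within the rule's 0.5 kcal/mol; the call is too close at B3LYP-D3(BJ)/def2-SVP; at ωB97M-V/def2-TZVP the lower reaction energy belongs to the hydroxymethyl member.

How often such an estimate holds was counted on some computed cases of the class; for further cases it may hold less often.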